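`CC(C)[C:4]1=[CH:8][C@@:3](C)([C:1](C)=O)[CH:5]=[CH:6]1`

Acetyl shift, study notes. C3 is a ring carbon carrying a methyl group and the acetyl group, attached through the carbonyl carbon C1. Its neighbour C5 carries a hydrogen and is double-bonded to C6. On its other side sits C8, double-bonded to C4, and C4 bears the isopropyl group. C4 is also bonded to C6. The ring has five atoms.

The reaction as drawn is `CC(C)[C:4]1=[CH:8][C@@:3](C)([C:1](C)=O)[CH:5]=[CH:6]1>>CC(C)[C:4]1=[CH:6][C@H:5]([C:1](C)=O)[C:3](C)=[CH:8]1`. C1-C3 breaks and C1-C5 forms. C3-C8 rises to a double bond, and so does C6-C4. C5-C6 drops to a single bond, and so does C4-C8.

As drawn, from left to right, this step is a [1,5]-sigmatropic shift of an acyl group around a cyclopentadiene ring.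

The forecaster reasoned that the acetyl group would be a good migrator because its carbonyl group could accept electron density in the bridging transition state. The forecaster expected the ring to hold C3 and C5 in the required geometry, and that should ease the way to the transition state. The forecaster argued that the step should run downhill because C3 would stop being a quaternary centre. It reasoned that the new diene would carry two trisubstituted double bonds and would be better stabilized.

Now for actual energies: unless something else is named, an energy here is an electronic energy at ωB97M-V/def2-TZVP on geometries from B3LYP-D3(BJ)/def2-SVP in the gas phase, and a barrier is counted from the reactant at its lowest located minimum. For this saddle point the calculation arrives at a barrier in electronic energy above the reactant at its lowest located minimum at ωB97M-V/def2-TZVP//B3LYP-D3(BJ)/def2-SVP in the gas phase that comes to 30.3 kcal/mol. On the barrier, the blind forecast of 24.0 kcal/mol for the barrier in electronic energy above the reactant at its lowest located minimum at ωB97M-V/def2-TZVP//B3LYP-D3(BJ)/def2-SVP in the gas phase lies 6.3 kcal/mol under the calculated value.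

The same saddle point can carry other numbers. On the geometries optimised at B3LYP-D3(BJ)/def2-SVP, the saddle point's and those of the minima on both sides, the barrier in electronic energy above the reactant at its lowest located minimum in the gas phase comes to 26.9 kcal/mol at B3LYP-D3(BJ)/def2-SVP, 26.5 kcal/mol at B3LYP/6-31G(d), 28.6 kcal/mol at M06-2X/6-31G(d) and 30.3 kcal/mol at ωB97M-V/def2-TZVP. Taking the geometry's own method as the reference, set against B3LYP-D3(BJ)/def2-SVP, B3LYP/6-31G(d)//B3LYP-D3(BJ)/def2-SVP moves the barrier, counted from the reactant at its lowest located minimum, by 0.4 kcal/mol, which counts as about the same, both in electronic energy in the gas phase. The second comparison runs the same way: set against B3LYP-D3(BJ)/def2-SVP, M06-2X/6-31G(d)//B3LYP-D3(BJ)/def2-SVP raises the barrier, counted from the reactant at its lowest located minimum, by 1.7 kcal/mol, both in electronic energy in the gas phase.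

Solvent comes last. Going from the gas phase to a conductor-like polarizable continuum model of acetonitrile at B3LYP-D3(BJ)/def2-SVP, in electronic energy, moves the barrier, counted from the reactant at its lowest located minimum, by 0.8 kcal/mol, which counts as about the same. The same solvent under its other model: going from the gas phase to the SMD (solvation model based on density) continuum model of acetonitrile at B3LYP-D3(BJ)/def2-SVP, in electronic energy, lowers the barrier, counted from the reactant at its lowest located minimum, by 1.1 kcal/mol. Then a second solvent: going from the gas phase to a conductor-like polarizable continuum model of toluene at B3LYP-D3(BJ)/def2-SVP, in electronic energy, moves the barrier, counted from the reactant at its lowest located minimum, by 0.4 kcal/mol, which counts as about the same. Its other model gives this: going from the gas phase to the SMD (solvation model based on density) continuum model of toluene at B3LYP-D3(BJ)/def2-SVP, in electronic energy, moves the barrier, counted from the reactant at its lowest located minimum, by 0.3 kcal/mol, which counts as about the same.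

Now the end of the step. The path ends with a reaction energy of -2.0 kcal/mol in electronic energy between the minima at the two ends of the path at ωB97M-V/def2-TZVP//B3LYP-D3(BJ)/def2-SVP in the gas phase. The geometry's own method has a reaction energy of -3.2 kcal/mol in electronic energy between the minima at the two ends of the path at B3LYP-D3(BJ)/def2-SVP in the gas phase. The two sides come to a reaction energy of -2.0 kcal/mol in electronic energy between the separate, relaxed molecules of the two sides at ωB97M-V/def2-TZVP//B3LYP-D3(BJ)/def2-SVP in the gas phase. The blind forecast of -5.0 kcal/mol for the reaction energy in electronic energy between the separate, relaxed molecules of the two sides at ωB97M-V/def2-TZVP//B3LYP-D3(BJ)/def2-SVP in the gas phase lies 3.0 kcal/mol under the calculated value.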